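Note to self, groups on the reacting atoms: the nitrogen carries a methyl group, a formyl group and a methylene, and that methylene leads through an oxygen to a second formyl group, `CN(C[O:8][CH:3]=O)[CH:6]=[O:1]>>CN1C[O:8][CH:6]1[O:1][CH:3]=O`. Two carbon-oxygen bonds form, a carbon-oxygen bond breaks and a carbon-oxygen double bond becomes a single bond: this step and the other members of its class, steps that start from one molecule, taken from two public data sets and computed anew, share this pattern of bonds. For the class it counts which bonds change and which of them share an atom, nothing else in the molecule; no member has more than 10 non-hydrogen atoms.

The reactant is an open chain, a formamide and a formate ester in one molecule, with the methylene linking the amide nitrogen to the ester oxygen. Two carbonyl carbons are in play. C6 is the amide carbon: it bears a hydrogen, the nitrogen and the doubly bonded O1. C3 is the ester carbon: it bears a hydrogen, a doubly bonded oxygen with no label, and O8, which stands between C3 and the methylene. Now the changes: C6-O8 forms, C3-O1 forms, C3-O8 breaks, and C6-O1 drops to a single bond. In the calculation the reacting atoms C3, O1, C6 and O8 make a ring of four atoms at the saddle point. The product carries a new four-membered ring of the nitrogen, the methylene, O8 and C6, and C6 now also bears O1, which holds the formyl group of C3.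

Counted from the minimum at the reactant end of the path: electronic energies, gas phase, geometries from B3LYP-D3(BJ)/def2-SVP throughout. 78.4 kcal/mol at M06-2X/def2-TZVP, 74.8 kcal/mol at ωB97M-V/def2-TZVP: this step's barrier moves by -3.6 kcal/mol between the two. In its class, 72 steps computed alike, the same change comes to -3.0 kcal/mol in the median and to between -3.9 kcal/mol and -2.4 kcal/mol in eight of ten: this step lies inside that span. For a next step computed alike expect the barrier at ωB97M-V/def2-TZVP within 0.9 kcal/mol of its barrier at M06-2X/def2-TZVP plus the class's median: eight of ten or more of the counted steps lay inside. With nothing added this step's barrier at M06-2X/def2-TZVP lies 3.6 kcal/mol from the one at ωB97M-V/def2-TZVP; the class's median brings it to 75.4 kcal/mol, which is 0.6 kcal/mol off: within the allowance. This step belongs to the 72 steps counted.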